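Start with the ketene `C[C:1](=[C:3]=O)C(C)C`. Its terminal carbon C1 bears a methyl group and an isopropyl group, and its central carbon C3 carries the ketene oxygen. The partner is the aldehyde `CCC[CH:4]=[O:2]`: its carbonyl carbon C4 bears a propyl group and one hydrogen, and its carbonyl oxygen is O2.

What do the two molecules make? Two bonds form, C1-C4 and C3-O2. In the same step C1-C3 drops to a single bond, and so does C4-O2. With the reacting atoms labelled, the change reads `CC(C)[C:1](C)=[C:3]=O.CCC[CH:4]=[O:2]>>CCC[C@@H:4]1[C@@:1](C)(C(C)C)[C:3](=O)[O:2]1`. The product is a four-membered lactone ring.

Where is the fork? C1 ends up with four different groups: methyl, isopropyl, C3 and C4. C4 ends up with four as well: propyl, hydrogen, O2 and C1. The same bonds change on both paths. The paths part only in the relative arrangement at these two centres: one ends in the trans lactone `CCC[C@H]1OC(=O)[C@]1(C)C(C)C`, the other in the cis lactone `CCC[C@@H]1OC(=O)[C@]1(C)C(C)C`.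

Which of the two should have the lower barrier? The forecaster reasoned that the aldehyde would bring the substituents on C4 toward whichever alkyl group on C1 lay on its side. The forecaster inferred that the cis lactone would place the propyl group on the same side as the isopropyl group, and that the trans lactone would place it beside the methyl group. The forecaster reasoned that an isopropyl group would repel the propyl chain more strongly than a methyl group would, in the transition state and in the ring alike. The forecaster judged that the two paths would share their electronic character, and that the difference between them would be one of repulsion alone. The forecaster expected that the trans lactone path would have the lower barrier, and that the gap between the two barriers would be clear.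

What follows is electronic energy at ωB97M-V/def2-TZVP on geometries from B3LYP-D3(BJ)/def2-SVP in the gas phase wherever nothing else is named, with each barrier counted from the separated molecules. As to the order of the two barriers, the blind forecast that the trans lactone path would have the lower barrier holds: the barrier in electronic energy above the separated molecules at ωB97M-V/def2-TZVP//B3LYP-D3(BJ)/def2-SVP in the gas phase on the cis lactone path, 26.2 kcal/mol, is higher than that on the trans lactone path, 24.9 kcal/mol. The blind forecast of 2.0 kcal/mol for the gap by which the trans lactone path would lie below the other, both barriers taken in electronic energy above the separated molecules at ωB97M-V/def2-TZVP//B3LYP-D3(BJ)/def2-SVP in the gas phase, came out 0.7 kcal/mol too large, which counts as a hit.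

What does the comparison of the two saddle points come to? The trans lactone path is favoured over the cis lactone path, of the paths computed, and the barrier in electronic energy above the separated molecules at ωB97M-V/def2-TZVP//B3LYP-D3(BJ)/def2-SVP in the gas phase of the trans lactone path lies 1.3 kcal/mol below that of the cis lactone path.

Next, the saddle points themselves. Charges are IAO charges and bond orders are Wiberg bond orders in the IAO basis, at B3LYP-D3(BJ)/def2-SVP. The question now is how far C1-C4 and C3-O2 have come at each saddle point, and what charges the four reacting atoms carry there. The transition state is early in both paths. Set side by side, the two paths are about the same in the share of its change in bond order that C1-C4 has made, the share of its change in bond order that C3-O2 has made, the charge on C1, the charge on C3, the charge on C4 and the charge on O2, all at the transition state.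

Now the two lactones themselves, each set against the ketene and the aldehyde. The reaction energy in electronic energy between the separate, relaxed molecules of the two sides at ωB97M-V/def2-TZVP//B3LYP-D3(BJ)/def2-SVP in the gas phase on the trans lactone path, -36.0 kcal/mol, is lower than that on the cis lactone path, -34.8 kcal/mol.

One further question concerns the method behind the geometries, which gives barriers of its own. Its two values are a 21.4 kcal/mol barrier in electronic energy above the separated molecules at B3LYP-D3(BJ)/def2-SVP in the gas phase on the trans lactone path and a 22.4 kcal/mol barrier in electronic energy above the separated molecules at B3LYP-D3(BJ)/def2-SVP in the gas phase on the cis lactone path.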